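`C/[N+:6]([CH2-:7])=[CH:4]\[C:2](C)=O.C[C:1]#[C:8]Br`

An acetyl group sits on C4 and a methyl group on N6 of the ylide, while the alkyne carries a methyl group on C1 and a bromine atom on C8, in the reaction `C/[N+:6]([CH2-:7])=[CH:4]\[C:2](C)=O.C[C:1]#[C:8]Br>>C[N:6]1[CH2:7][C:1](C)=[C:8](Br)[C@H:4]1[C:2](C)=O`. The step drawn here, read from left to right, is a 1,3-dipolar cycloaddition of an azomethine ylide to an alkyne. The ylide `[CH2-:7]/[N+:6](C)=[CH:4]/[C:2](C)=O` is an open chain with N6 at its centre. C7 is a methylene end with two hydrogens and the formal negative charge. N6 bears the formal positive charge and its methyl group, and it is joined to C7 by a single bond and to C4 by a double bond. C4 bears one hydrogen and, through C2, the acetyl group, whose carbonyl oxygen and methyl group lie outside the ring that is to form. The alkyne `C[C:1]#[C:8]Br` has no hydrogen on either carbon of its triple bond, C8-C1, and each of these two carbons carries one substituent. Two bonds form. C4-C8 joins the acetyl-bearing end of the ylide to the bromine-bearing carbon of the alkyne, and C7-C1 joins the methylene end to the methyl-bearing carbon. The product `C[C:2](=O)[C@@H:4]1[C:8](Br)=[C:1](C)[CH2:7][N:6]1C` contains a new five-membered ring of N6, C7, C1, C8 and C4. In this ring C8-C1 is a double bond, N6-C4 is a single bond, both formal charges are gone, and C4 is a stereocentre bearing hydrogen, the acetyl group, N6 and C8. Both barriers are electronic energies in the gas phase, counted from the separated molecules, on geometries from B3LYP-D3(BJ)/def2-SVP. 11.8 kcal/mol at B3LYP/def2-SVP, 2.8 kcal/mol at B3LYP-D3(BJ)/def2-SVP: this step's barrier moves by -9.0 kcal/mol between the two. The 49 steps of its class computed alike show -7.8 kcal/mol in the median for that change, eight of ten between -9.4 kcal/mol and -6.9 kcal/mol: this step lies inside that span. In eight of ten or more of these steps the class's median, added to the barrier at B3LYP/def2-SVP, gave the barrier at B3LYP-D3(BJ)/def2-SVP to within 1.6 kcal/mol: on a next step of the class computed alike allow for that much. On this step itself 11.8 kcal/mol with the median added gives 4.0 kcal/mol, 1.2 kcal/mol from the 2.8 kcal/mol at B3LYP-D3(BJ)/def2-SVP: within that allowance; taken as it is, the barrier at B3LYP/def2-SVP misses that at B3LYP-D3(BJ)/def2-SVP by 9.0 kcal/mol; this step is one of the 49 steps counted.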